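Look at what sits around the reacting atoms in `Cl[C:8]([CH:7]=[CH2:4])=[CH2:1].c1coc([C:9](c2ccco2)=[S:3])c1>>Cl[C:8]1=[CH:7][CH2:4][S:3][C:9](c2ccco2)(c2ccco2)[CH2:1]1`. On the left, a chlorine atom sits on C8, which carries the methylene end C1 and is bonded to C7, and C7 carries the second methylene end, C4. On the other partner, C9 bears two furan rings and the sulfur atom S3.

What has to happen? C1-C9 forms and C4-S3 forms. C9-S3 drops to a single bond, C1-C8 drops to a single bond, C7-C4 drops to a single bond, and C8-C7 rises to a double bond. The product is a six-membered ring. As drawn, from left to right, this step is a hetero-Diels-Alder reaction of a diene with a thiocarbonyl compound.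

How high is the climb to the saddle point, and where do you start counting it? Which number changes when you change the level?

Fix your convention now: the setting, unless another is named: electronic energy, ωB97M-V/def2-TZVP//B3LYP-D3(BJ)/def2-SVP, the gas phase, with a barrier measured from the separated molecules. Counted this way, the calculation finds a 12.4 kcal/mol barrier at ωB97M-V/def2-TZVP//B3LYP-D3(BJ)/def2-SVP in the gas phase, in electronic energy, above the separated molecules.

Is that the one starting point? Look at the reactant end of the path: the two partners also form a complex, a minimum of its own. Make that your zero, and the same saddle point carries a 16.6 kcal/mol barrier at ωB97M-V/def2-TZVP//B3LYP-D3(BJ)/def2-SVP in the gas phase, in electronic energy, above the complex of the two partners. How far apart do the two zeros lie on the geometry's own level? Counted from the complex of the two partners the barrier in electronic energy at B3LYP-D3(BJ)/def2-SVP in the gas phase is 6.1 kcal/mol higher than counted from the separated molecules. One caution: in a basis of this size each partner borrows the other's basis functions once the two are close, which lowers the complex and the transition state by a few kcal/mol against the separated molecules (basis-set superposition).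

Now hold the structures still and change the level. Level after level on the same structures (the saddle point and the minima on both sides, from B3LYP-D3(BJ)/def2-SVP), the barrier in electronic energy above the separated molecules in the gas phase reads 6.7 kcal/mol at B3LYP-D3(BJ)/def2-SVP, 10.9 kcal/mol at M06-2X/6-31G(d), 12.9 kcal/mol at ωB97X-D/6-311+G(d,p) and 12.4 kcal/mol at ωB97M-V/def2-TZVP. How far does one such change move the number? In electronic energy in the gas phase, the change from B3LYP-D3(BJ)/def2-SVP to M06-2X/6-31G(d)//B3LYP-D3(BJ)/def2-SVP raises the barrier, counted from the separated molecules, by 4.2 kcal/mol. Make the same comparison once more: in electronic energy in the gas phase, the change from B3LYP-D3(BJ)/def2-SVP to ωB97X-D/6-311+G(d,p)//B3LYP-D3(BJ)/def2-SVP raises the barrier, counted from the separated molecules, by 6.2 kcal/mol.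

Where does the step lead? The step has a -17.8 kcal/mol reaction energy at B3LYP-D3(BJ)/def2-SVP in the gas phase, in electronic energy, between the minima at the two ends of the path. It also has a -27.2 kcal/mol reaction energy at ωB97M-V/def2-TZVP//B3LYP-D3(BJ)/def2-SVP in the gas phase, in electronic energy, between the minima at the two ends of the path.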